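Student: Which bonds have to be made and broken in `c1ccc(/[CH:3]=[CH:6]/[CH2:8][O:5][C:9]#[N:1])nc1>>c1ccc([C@H:3]([N:1]=[C:9]=[O:5])[CH:6]=[CH2:8])nc1`?

Tutor: N1-C3 has to form, and O5-C8 has to break. As drawn, from left to right, this step is a [3,3]-sigmatropic rearrangement of an allylic cyanate or thiocyanate to an isocyanate or isothiocyanate. Start with the reactant, a chain attached to a pyridine ring. That ring has six members, one of them a nitrogen, and the chain is attached at the ring carbon next to the nitrogen. The first chain atom on the ring is C3. C3 and C6 each bear one hydrogen and share a double bond, drawn trans. C6 is joined to C8, a methylene carbon, and C8 holds O5. O5 is joined to C9, and C9 is triple-bonded to N1, which makes C9 and N1 the cyano group on the oxygen.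

Four other bonds change their order in the same step. C6-C3 drops to a single bond, and C8-C6 rises to a double bond. In the cyanate group, N1-C9 drops from a triple to a double bond, and C9-O5 rises to a double bond. At the saddle point the reacting atoms C3, C6, C8, O5, C9 and N1 form a ring of six atoms. The pyridine ring stands outside these changes as drawn.

In the product, C3 is a stereocentre that bears the pyridine ring, one hydrogen, the isocyanate group through N1, and a vinyl group through C6, with C8 as its methylene end.

Gas phase, electronic energies, barriers from the reactant at its lowest located minimum; the geometries come from B3LYP-D3(BJ)/def2-SVP. -2.7 kcal/mol: by so much this step's barrier moves from M06-2X/def2-TZVP, 21.2 kcal/mol, to ωB97M-V/def2-TZVP, 18.5 kcal/mol. Among the 165 steps of its class computed alike the median move is -2.2 kcal/mol; between -2.8 kcal/mol and -1.1 kcal/mol lie eight of ten: this step lies inside that span. The barrier at M06-2X/def2-TZVP with the class's median added came within 1.1 kcal/mol of the barrier at ωB97M-V/def2-TZVP in eight of ten or more of these steps: allow for as much on a next step of the class. For this step the sum is 19.0 kcal/mol and the barrier at ωB97M-V/def2-TZVP 18.5 kcal/mol: 0.5 kcal/mol apart, within the allowance.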